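Which groups flank the atoms that react? The drawing tells: `CC/[C:6]([CH:9]=[O:8])=[C:5](\C)[CH3:2]>>CC/[C:6](=[CH:9]/[OH:8])[C:5](C)=[CH2:2]`. On the left, C6 carries an ethyl group and a formyl group, whose carbon is C9 and whose oxygen is O8. C6 is joined by a double bond to C5, and C5 carries two methyl groups. One of these is C2, the carbon that holds H2.

What has to change to reach the right-hand side? H2 leaves C2 and ends on O8, so the H2-C2 bond breaks and the H2-O8 bond forms. The chain from C2 through C5, C6 and C9 to O8 links the two ends. Along this chain, C2-C5 rises to a double bond and C6-C9 rises to a double bond, while C5-C6 drops to a single bond and C9-O8 drops to a single bond. The step drawn here, read from left to right, is a [1,5] sigmatropic shift of hydrogen from a methyl group, cis to the carbonyl group, to the oxygen of an enone or enal, giving a dienol.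

How high is the barrier of this shift? A number for it needs its terms named: the level is ωB97M-V/def2-TZVP//B3LYP-D3(BJ)/def2-SVP in the gas phase and the energies are given in electronic energy, unless something else is named; a barrier is counted from the reactant at its lowest located minimum. For the move of H2 from C2 to O8, the calculation finds a barrier of 29.6 kcal/mol at ωB97M-V/def2-TZVP//B3LYP-D3(BJ)/def2-SVP in the gas phase, in electronic energy, above the reactant at its lowest located minimum.

Does the number stay the same when the structures stay and the method around them is exchanged? Level after level on the same structures (the saddle point and the minima on both sides, from B3LYP-D3(BJ)/def2-SVP), the barrier in electronic energy above the reactant at its lowest located minimum in the gas phase reads 26.9 kcal/mol at B3LYP-D3(BJ)/def2-SVP, 30.4 kcal/mol at B3LYP-D3(BJ)/6-31G(d), 29.9 kcal/mol at ωB97X-D/6-311+G(d,p), 28.8 kcal/mol at ωB97X-D/def2-SVP and 29.6 kcal/mol at ωB97M-V/def2-TZVP.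

How does each of these stand against the level that supplied the geometries? Going from B3LYP-D3(BJ)/def2-SVP to B3LYP-D3(BJ)/6-31G(d)//B3LYP-D3(BJ)/def2-SVP, in electronic energy in the gas phase, raises the barrier, counted from the reactant at its lowest located minimum, by 3.5 kcal/mol. On the same footing, going from B3LYP-D3(BJ)/def2-SVP to ωB97X-D/6-311+G(d,p)//B3LYP-D3(BJ)/def2-SVP, in electronic energy in the gas phase, raises the barrier, counted from the reactant at its lowest located minimum, by 3.0 kcal/mol. The third comparison runs the same way: going from B3LYP-D3(BJ)/def2-SVP to ωB97X-D/def2-SVP//B3LYP-D3(BJ)/def2-SVP, in electronic energy in the gas phase, raises the barrier, counted from the reactant at its lowest located minimum, by 1.9 kcal/mol.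

And what do the surroundings do to the barrier? Two solvents remain to be read, each through two continuum models. At B3LYP-D3(BJ)/def2-SVP, in electronic energy, a conductor-like polarizable continuum model of acetonitrile in place of the gas phase moves the barrier, counted from the reactant at its lowest located minimum, by 0.8 kcal/mol, which counts as about the same, and at B3LYP-D3(BJ)/def2-SVP, in electronic energy, the SMD (solvation model based on density) continuum model of acetonitrile in place of the gas phase moves the barrier, counted from the reactant at its lowest located minimum, by 0.8 kcal/mol, which counts as about the same. For the other solvent, at B3LYP-D3(BJ)/def2-SVP, in electronic energy, a conductor-like polarizable continuum model of toluene in place of the gas phase moves the barrier, counted from the reactant at its lowest located minimum, by 0.4 kcal/mol, which counts as about the same, and at B3LYP-D3(BJ)/def2-SVP, in electronic energy, the SMD (solvation model based on density) continuum model of toluene in place of the gas phase moves the barrier, counted from the reactant at its lowest located minimum, by 0.6 kcal/mol, which counts as about the same.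

Where does the step lead? The former H2 now sits on O8, C9 bears the hydroxyl group, and C2 has become a methylene end in the dienol `C=C(C)/C(=C\O)CC`. The step shows a reaction energy of 9.6 kcal/mol at B3LYP-D3(BJ)/def2-SVP in the gas phase, in electronic energy, between the minima at the two ends of the path. The step shows a reaction energy of 7.7 kcal/mol at ωB97M-V/def2-TZVP//B3LYP-D3(BJ)/def2-SVP in the gas phase, in electronic energy, between the minima at the two ends of the path.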